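`C/[N:9]=[N:4]/[NH:3][CH2:6][C:1]#N`

What has to happen to the skeleton here? N9-C1 forms and C6-C1 breaks, which carries the cyano group from the methylene carbon C6 over to the methyl-bearing nitrogen N9. The reactant is `C/[N:9]=[N:4]/[NH:3][CH2:6][C:1]#N`, the product `C[N:9]([C:1]#N)/[N:4]=[NH+:3]\[CH2-:6]`. As drawn, the chain between the two ends is redrawn as well: N4-N9 drops to a single bond, N3-N4 rises to a double bond, and the product bears a positive formal charge on N3 and a negative one on C6. At the saddle point the reacting atoms form a ring of five atoms.

Before any energy is quoted, a sceptic asks what kind of energy it is and from where it is counted. The convention is this: barriers are counted from the minimum at the reactant end of the path; unless something else is named they are given in electronic energy, in the gas phase, at B3LYP-D3(BJ)/def2-SVP. All other levels are single points on the structures optimised there.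

How high is the climb at the geometry's own level? The calculation gives a barrier of 47.9 kcal/mol in electronic energy above the minimum at the reactant end of the path at B3LYP-D3(BJ)/def2-SVP in the gas phase. And where does the path end? The computed answer is a reaction energy in electronic energy between the minima at the two ends of the path at B3LYP-D3(BJ)/def2-SVP in the gas phase that comes to 32.1 kcal/mol.

How much of that number belongs to the level? Take the closest relative by name to begin with. That single point yields a barrier of 49.4 kcal/mol in electronic energy above the minimum at the reactant end of the path at B3LYP/def2-SVP//B3LYP-D3(BJ)/def2-SVP in the gas phase. Stated as a difference, in electronic energy in the gas phase, the change from B3LYP-D3(BJ)/def2-SVP to B3LYP/def2-SVP//B3LYP-D3(BJ)/def2-SVP raises the barrier, counted from the minimum at the reactant end of the path, by 1.4 kcal/mol. The end of the path then shows a reaction energy in electronic energy between the minima at the two ends of the path at B3LYP/def2-SVP//B3LYP-D3(BJ)/def2-SVP in the gas phase that comes to 33.0 kcal/mol.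

What happens when both the functional and the basis set are exchanged? One such level returns a barrier of 53.8 kcal/mol in electronic energy above the minimum at the reactant end of the path at M06-2X/def2-TZVP//B3LYP-D3(BJ)/def2-SVP in the gas phase. Against the starting value, in electronic energy in the gas phase, the change from B3LYP-D3(BJ)/def2-SVP to M06-2X/def2-TZVP//B3LYP-D3(BJ)/def2-SVP raises the barrier, counted from the minimum at the reactant end of the path, by 5.9 kcal/mol. Alongside it stands a reaction energy in electronic energy between the minima at the two ends of the path at M06-2X/def2-TZVP//B3LYP-D3(BJ)/def2-SVP in the gas phase that comes to 34.9 kcal/mol.

One level remains to be asked. It puts the saddle point at a barrier of 55.4 kcal/mol in electronic energy above the minimum at the reactant end of the path at ωB97M-V/def2-TZVP//B3LYP-D3(BJ)/def2-SVP in the gas phase. The product end comes with a reaction energy in electronic energy between the minima at the two ends of the path at ωB97M-V/def2-TZVP//B3LYP-D3(BJ)/def2-SVP in the gas phase that comes to 37.4 kcal/mol. As for the distance from the geometry's own level, in electronic energy in the gas phase, the change from B3LYP-D3(BJ)/def2-SVP to ωB97M-V/def2-TZVP//B3LYP-D3(BJ)/def2-SVP raises the barrier, counted from the minimum at the reactant end of the path, by 7.5 kcal/mol.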